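How much of the new ring exists at the saddle point of this step, and what does it cost to get there?

The reaction as drawn is `CC(=O)[C:7]#[N+:6][N-:3]C.COC[C:1]#[N:4]>>COC[c:1]1[n:3](C)[n:6][c:7](C(C)=O)[n:4]1`.

As drawn, from left to right, this step is a 1,3-dipolar cycloaddition of a nitrile imine to a nitrile.

Partner A is `C[N-:3][N+:6]#[C:7]C(C)=O`, which bears N3, N6 and C7, and partner B is `COC[C:1]#[N:4]`, which bears C1 and N4.

Start with what the drawing demands. Partner A is an open chain running through N3, N6 and C7. N3 carries a methyl group and the formal negative charge, N6 carries the formal positive charge, and C7, joined to N6 by a triple bond, carries an acetyl group. Partner B has a triple bond between C1 and N4. A methoxymethyl group sits on C1, and N4 carries no substituent. Two bonds form, C7-N4 and N3-C1, and the product is a ring of five atoms: C1, N3, N6, C7 and N4. Each group stays on its atom, and no bond is drawn as breaking.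

That leaves several questions open. Do C7-N4 and N3-C1 arise in a single event, or does an intermediate stand between the partners and the ring? How long are these two contacts at the saddle point? How much of the multiple bonding in C7-N6 and N4-C1 is still there?

By bond order is meant the Wiberg bond order in the IAO basis, by charge the IAO charge, at B3LYP-D3(BJ)/def2-SVP.

In the calculation, along the path the bonds change in one stage. At the saddle point the optimised structure has 2.10 Å for C7-N4 and 2.35 Å for N3-C1 at the transition state. In the ring, the same two bonds reach a C7-N4 distance of 1.37 Å at the product end of the path and an N3-C1 distance of 1.37 Å.

How far have the new bonds come? The saddle point shows a bond order of 0.26 for C7-N4 at the transition state and a bond order of 0.17 for N3-C1. Expressed as progress, C7-N4 stands at 20% of its change in bond order, and N3-C1 stands at 13% of its change in bond order. Along the path N3-C1 lags behind C7-N4. The two bond changes have a synchronicity of 0.78 at the transition state.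

The bonds already present in the partners stand at a bond order of 1.98 for C7-N6 at the transition state and a bond order of 2.65 for N4-C1, with a bond order of 1.47 for N6-N3 in the chain of partner A. The saddle point is early.

Does either partner give electrons to the other on the way to this point? The calculation has a net charge of 0.00 e on partner A at the transition state and a net charge of 0.00 e on partner B at the transition state. And the frontier orbitals of the two molecules? The gap from the HOMO of partner A to the LUMO of partner B at B3LYP-D3(BJ)/def2-SVP, 6.6 eV, and the gap from the HOMO of partner B to the LUMO of partner A at B3LYP-D3(BJ)/def2-SVP, 6.5 eV, are about the same.

What does it cost to bend each partner into its shape at the saddle point? What follows is electronic energy at ωB97M-V/def2-TZVP on geometries from B3LYP-D3(BJ)/def2-SVP in the gas phase wherever nothing else is named, with each barrier counted from the complex of the two partners. The electronic distortion energy of partner A at B3LYP-D3(BJ)/def2-SVP in the gas phase, 14.9 kcal/mol, is larger than that of partner B, 1.7 kcal/mol. Set against this cost stands an electronic interaction energy of -15.8 kcal/mol between the two distorted partners at the transition state at B3LYP-D3(BJ)/def2-SVP in the gas phase.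

How high is the climb itself? The step has a barrier of 12.5 kcal/mol in electronic energy above the complex of the two partners at ωB97M-V/def2-TZVP//B3LYP-D3(BJ)/def2-SVP in the gas phase.

Where does the step end? The ring closes with a reaction energy in electronic energy between the minima at the two ends of the path at ωB97M-V/def2-TZVP//B3LYP-D3(BJ)/def2-SVP in the gas phase that comes to -76.3 kcal/mol.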